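What changes in this step, and at which atoms: `CC(=O)c1ccc(-c2cccc[c:4]2[N+:2]#[C-:1])cc1>>CC(=O)c1ccc(-c2cccc[c:4]2[C:1]#[N:2])cc1`?

As drawn, from left to right, this step is a rearrangement of an isocyanide to a nitrile.

Start with the left side and the groups at the reacting atoms. C4 is a carbon of a benzene ring. One of its ring neighbours carries a second benzene ring through a single bond and bears no hydrogen; its other ring neighbour bears one hydrogen. On C4 sits the isocyano group, which stands ortho to the bond between the two rings. N2 is the atom of that group bonded to C4, and it is joined to C1 by a triple bond. C1 is the end of the group, bonded to N2 alone. N2 bears a formal plus charge and C1 a formal minus charge. The second ring carries an acetyl group para to the bond between the rings, with a methyl group and an oxygen on its carbonyl carbon.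

Now the right side. This molecule is a nitrile, and the group on C4 is a cyano group. Here C1 is the atom bonded to the ring, and N2 is the end of the group, bonded to C1 alone through a triple bond. Neither atom bears a formal charge. On the way from the left side to the right side, C4-C1 forms and C4-N2 breaks.

Both levels are run on one set of geometries, from B3LYP-D3(BJ)/def2-SVP; by reaction energy is meant the difference between the reactant and the product, each at its lowest located minimum; electronic energies in the gas phase are used throughout. From B3LYP-D3(BJ)/def2-SVP to ωB97M-V/def2-TZVP this step's reaction energy goes from -19.4 kcal/mol to -20.0 kcal/mol; that is a shift of -0.6 kcal/mol. Over 192 counted steps of this class, the shift has its median at -0.5 kcal/mol; -0.6 kcal/mol to -0.3 kcal/mol holds eight of ten; this step is among those counted and lies at the lower end of that span. Given a further step of the class, the reaction energy at ωB97M-V/def2-TZVP is estimated as the one at B3LYP-D3(BJ)/def2-SVP less 0.5 kcal/mol, allowing 0.2 kcal/mol (how far the span above reaches from its median); the margin tells how well the one level can stand in for the other in this class, not how accurate either is. On this step: -19.4 kcal/mol less 0.5 kcal/mol gives -19.9 kcal/mol, against -20.0 kcal/mol at ωB97M-V/def2-TZVP; the difference, 0.1 kcal/mol, is inside the margin.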